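Look first at what sits around the reacting atoms, and read it straight off the drawing: `CC(=O)N(C)c1cc[c:5](-[c:2]2[n:7][o:6][c:3](=O)[o:8]2)cn1>>CC(=O)N(C)c1cc[c:5]([N:7]=[C:2]=[O:8])cn1.O=[C:3]=[O:6]`. As drawn, from left to right, this step is a loss of carbon dioxide from a dioxazolone to an isocyanate (the Lossen type).

What do you see on the left? One molecule, built on a pyridine ring with two substituents. The ring carbon C5 carries the dioxazolone through the C5-C2 bond. Its two neighbours in the pyridine ring are carbons bearing hydrogen, and one of those is bonded to the ring nitrogen. Three bonds round the ring from C5 stands the carbon that carries the amide nitrogen, and that nitrogen bears a methyl group and an acetyl group.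

Now the dioxazolone, a five-membered ring. Go round it from C2: a double bond to N7, then single bonds from N7 to O6, from O6 to C3, from C3 to O8, and from O8 back to C2. C3 also bears a carbonyl oxygen, which gives it three oxygen atoms. And what sits on N7? Just its two ring neighbours, C2 and O6.

Which bonds change? Three break: C5-C2 breaks, N7-O6 breaks and C3-O8 breaks. One forms: C5-N7, a new bond, so C5 exchanges C2 for N7 as its partner, and those two are neighbours in the ring. Two more change their order: C2-O8 rises to a double bond, and O6-C3 rises to a double bond. The amide side of the pyridine ring appears on both sides as drawn, and so does the carbon-nitrogen double bond of the dioxazolone.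

What is new on the right? C5 now bears an isocyanate group, with N7 as its nitrogen, C2 as its carbon and O8 as its oxygen. C3 stands in carbon dioxide, double-bonded to O6 and to its old carbonyl oxygen.

In this class one molecule passes through the saddle point; level, geometries and harmonic frequencies: B3LYP-D3(BJ)/def2-SVP; an ideal gas, 298.15 K, 1 atm; barriers count from the reactant at its lowest located minimum. From electronic to Gibbs free energy a barrier adds three changes: zero-point energy, thermal enthalpy, and entropy times minus the temperature. A correction of -4.0 kcal/mol leads from 41.3 kcal/mol in electronic energy to 37.3 kcal/mol in free energy. The entropy term alone comes to -1.6 kcal/mol: a single molecule keeps its translation and nearly all its rotation on the way to the saddle point. 233 reactions counted for the class: a median correction of -4.2 kcal/mol, four in five between -4.8 kcal/mol and -3.7 kcal/mol; here it lies inside that range. For a further reaction of the class: its electronic barrier less 4.2 kcal/mol, margin 0.6 kcal/mol: enough in at least four of five counted reactions. For this reaction the median correction gives 37.1 kcal/mol, the computed barrier 37.3 kcal/mol: a gap of 0.2 kcal/mol, inside the margin.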